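Take the reaction `C[C:5]#[N+:4][CH2-:9].C/[N:3]=[CH:6]/CC(F)(F)F>>C[C:5]1=[N:4][CH2:9][N:3](C)[C@@H:6]1CC(F)(F)F` and the bonds that have to be made: C5-C6 and C9-N3. As drawn, from left to right, this step is a 1,3-dipolar cycloaddition of a nitrile ylide to an imine. In the ylide `[CH2-:9][N+:4]#[C:5]C`, the reacting chain runs C5, N4, C9. C5 carries a methyl group and is tied to N4 by a triple bond; N4 carries the formal positive charge, and C9 is a methylene end with the formal negative charge. The imine `C/[N:3]=[CH:6]/CC(F)(F)F` has its double bond between N3 and C6. N3 carries a methyl group, while C6 carries one hydrogen and a methylene group that bears the trifluoromethyl group. C6-N3 drops to a single bond, and the triple bond between C5 and N4 becomes a double bond. The product `C[C:5]1=[N:4][CH2:9][N:3](C)[C@@H:6]1CC(F)(F)F` is a five-membered ring holding both new bonds, with the formal charges gone; C6 is now a stereocentre bearing its hydrogen and its side chain, and N3 is an amine nitrogen with three single bonds. Barriers from the separated molecules, in electronic energy, in the gas phase, on geometries optimised at B3LYP-D3(BJ)/def2-SVP. This step's barrier reads 5.6 kcal/mol at M06-2X/def2-TZVP and 5.2 kcal/mol at ωB97M-V/def2-TZVP, a move by -0.4 kcal/mol. In its class, 30 steps computed alike, the same change comes to -0.4 kcal/mol in the median and to between -0.7 kcal/mol and -0.1 kcal/mol in eight of ten: this step lies inside that span. For a next step of this class computed alike, add the class's median to its barrier at M06-2X/def2-TZVP and allow 0.3 kcal/mol either way for the barrier at ωB97M-V/def2-TZVP: eight of ten or more of the counted steps lay inside. Two distances for this step: 0.4 kcal/mol between its barriers at M06-2X/def2-TZVP and at ωB97M-V/def2-TZVP as they stand, 0.0 kcal/mol once the median is added (5.2 kcal/mol): the latter is within the allowance. This step is itself among the 30 steps counted.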